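`[CH2:6]=[S+:5][O-:8].O=[N+]([O-])c1cccc([C:9]#[CH:1])c1>>O=[N+]([O-])c1cccc([C:9]2=[CH:1][O:8][S:5][CH2:6]2)c1`

`[CH2:6]=[S+:5][O-:8].FC(F)(F)[C:9]#[CH:1]>>FC(F)(F)[C:9]1=[CH:1][O:8][S:5][CH2:6]1`

Read from left to right, both reactions drawn here are of one class: each is a 1,3-dipolar cycloaddition of a sulfine (a thiocarbonyl oxide) to an alkyne.

What stays the same in both reactions is the sulfine: a bare methylene carbon, C6, double-bonded to a sulfur, S5, which carries a formal positive charge, with O8 on that sulfur carrying the formal negative charge. The partner in each case is a terminal alkyne, with C1 as the end carbon holding its hydrogen and C9 as the inner carbon. The bond changes are shared as well. Two bonds form, C6-C9 and O8-C1. C6-S5 drops to a single bond, and C9-C1 drops to a double bond. Nothing leaves, so every atom of both starting molecules ends up in the product.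

The one group that changes sits on C9, an atom that gains a bond. In the 3-nitrophenyl member it is a benzene ring joined to C9, with its nitro group at the meta position. In the trifluoromethyl member it is a single carbon bearing three fluorines, joined to C9. Each product is a neutral ring of five atoms, running C9, C1, O8, S5, C6 and back to C9, with the double bond between C9 and C1 and the changed group still on C9.

Gaps of 1.0 kcal/mol or less are left uncalled; every barrier below is an electronic energy at B3LYP-D3(BJ)/def2-SVP; a barrier means, for both members, the height above the separated molecules; one set of geometries, from the gas phase, serves both media.

In the gas phase the barrier is 13.0 kcal/mol for the 3-nitrophenyl member and 7.9 kcal/mol for the trifluoromethyl member: the two lie 5.1 kcal/mol apart, and the trifluoromethyl member has the lower barrier.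

In a conductor-like polarizable continuum model of acetonitrile one finds a barrier of 15.8 kcal/mol for the 3-nitrophenyl member and of 10.8 kcal/mol for the trifluoromethyl member: the trifluoromethyl member has the lower barrier, by 5.0 kcal/mol.

The change from the gas phase to the conductor-like model of acetonitrile moves the 3-nitrophenyl member's barrier by +2.8 kcal/mol and the trifluoromethyl member's by +2.9 kcal/mol; taken as the trifluoromethyl member's barrier less the 3-nitrophenyl member's, the gap is -5.1 kcal/mol in the gas phase and -5.0 kcal/mol in the conductor-like model of acetonitrile, a move of 0.1 kcal/mol.

Among 562 counted pairs that 457 reactions of the class form, barriers move by 3.0 kcal/mol in the median, gaps by 0.4 kcal/mol, each taken without its sign; in eight of ten pairs the gap moves by 1.0 kcal/mol at most; among the 276 pairs with a called gap in the gas phase the order is the same in the conductor-like model of acetonitrile for 221, the other way round for 1 and too close to call for 54; this pair is among those counted.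

As for a further pair of this class, the gap in the gas phase carries over to the conductor-like model of acetonitrile as it is, within 1.0 kcal/mol in eight cases of ten; a barrier by itself moves by 3.0 kcal/mol in the median, at least twice as far as a gap (0.4 kcal/mol); the 1.0 kcal/mol comes from the spread of the gaps' moves and says nothing of the error of the continuum model.

For this pair the gap's move is 0.1 kcal/mol: within the 1.0 kcal/mol that covers eight cases of ten; the order of the two holds, with the trifluoromethyl member the lower in the gas phase as in the conductor-like model of acetonitrile.

How often such an estimate holds was counted on some computed cases of the class; for further cases it may hold less often.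

A basis as small as def2-SVP describes oxidised sulfur poorly. Outside that comparison, on the same geometries, the more reliable ωB97M-V/def2-TZVP gives gas-phase barriers of 23.4 kcal/mol for the 3-nitrophenyl member and 17.8 kcal/mol for the trifluoromethyl member.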